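Here is the step on the board: `C/[N:2]=[CH:7]/C.C[C:3](=O)[OH:6]>>C[N:2]([C:3](C)=O)[CH:7](C)[OH:6]`. The forecaster pictured a four-center exchange in which the imine double bond and the C3-O6 bond of the acid would trade partners in one motion. You can read off the drawing what has to change: N2-C3 forms, C7-O6 forms, C3-O6 breaks, and C7-N2 drops to a single bond.

How would that go, seen with no computer at hand? The forecaster reasoned that a ring of four atoms would be poorly arranged for orbital overlap. It reasoned that the nitrogen lone pair would have to attack C3 while O6 swung onto C7. It thought that the oxygen would leave as a bare, hydroxide-like group, with neither a proton relay nor a second acid molecule to help. The forecaster inferred its figure for the barrier from these points.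

And the transition state? The forecaster expected C3-O6 to be stretched appreciably but not yet gone. It expected N2-C3 to be still forming. The forecaster judged that bond making and bond breaking would have come about equally far. It concluded that the transition state would sit in the middle of the path.

Now you can open the calculation, and you start with the names: partner A is `C[C:3](=O)[OH:6]`, which bears C3 and O6, and partner B is `C/[CH:7]=[N:2]/C`, which bears N2 and C7. How high is the climb? The level is ωB97M-V/def2-TZVP//B3LYP-D3(BJ)/def2-SVP in the gas phase and the energies are given in electronic energy, unless something else is named; a barrier is counted from the separated molecules. With the saddle point and the minima on both sides kept as optimised at B3LYP-D3(BJ)/def2-SVP, the barrier in electronic energy above the separated molecules in the gas phase comes to 48.4 kcal/mol at B3LYP-D3(BJ)/def2-SVP, 54.2 kcal/mol at M06-2X/def2-TZVP and 52.0 kcal/mol at ωB97M-V/def2-TZVP. The blind forecast of 40.0 kcal/mol for the barrier in electronic energy above the separated molecules at ωB97M-V/def2-TZVP//B3LYP-D3(BJ)/def2-SVP in the gas phase lies 12.0 kcal/mol under the calculated value.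

Which partner pays for the distortion at the saddle point? The electronic distortion energy of partner B at B3LYP-D3(BJ)/def2-SVP in the gas phase, 8.5 kcal/mol, is smaller than that of partner A, 55.3 kcal/mol. Against that stands an electronic interaction energy of -15.4 kcal/mol between the two distorted partners at the transition state at B3LYP-D3(BJ)/def2-SVP in the gas phase.

Which way does charge travel between the two? Bond orders are Wiberg bond orders in the IAO basis and charges are IAO charges, at B3LYP-D3(BJ)/def2-SVP. Partner B has given up 0.31 e of charge at the transition state, and partner A has taken up 0.31 e of charge at the transition state. Next to that stand the frontier orbitals: the gap from the HOMO of partner A to the LUMO of partner B at B3LYP-D3(BJ)/def2-SVP, 7.7 eV, is larger than the gap from the HOMO of partner B to the LUMO of partner A at B3LYP-D3(BJ)/def2-SVP, 6.9 eV.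

Now look at the geometry of the saddle point, which shows a single imaginary frequency of 528i cm-1. Begin with the bond between the nitrogen and the acyl carbon, where the optimised structure has N2-C3 measuring 1.69 Å at the transition state. The forecast of 1.70 Å for N2-C3 is 0.01 Å longer than the calculated value and counts as a hit.

What of the carbon-oxygen bond of the acid? You find C3-O6 measuring 1.35 Å at the reactant end of the path, and then C3-O6 measuring 1.75 Å at the transition state. The forecast of 1.90 Å for C3-O6 is 0.15 Å longer than the calculated value and counts as a hit.

The oxygen's new partner comes next, and here you have C7-O6 measuring 2.04 Å and C7-O6 measuring 1.39 Å at the product end of the path.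

How far has each bond come? The saddle point carries N2-C3 with a bond order of 0.63 at the transition state, C3-O6 with a bond order of 0.52 and C7-O6 with a bond order of 0.31. Alongside them stands C7-N2 with a bond order of 1.46. At the transition state, C3-O6 and N2-C3 are about equally far along, and at the transition state, N2-C3 is further along than C7-O6. On average the three forming and breaking bonds stand at 44% of their change in bond order at the transition state, and the structure has a synchronicity of 0.84 at the transition state. As for the look of the saddle point as a whole, the blind forecast that the transition state would be central holds: the transition state is central.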